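Which bonds have to be made and broken to get from the left side to the right side of `C/[N:2]=[CH:1]/[C:4](C(=O)C(F)(F)F)=[N+:3]=[N-:8]>>C[n:2]1[cH:1][c:4](C(=O)C(F)(F)F)[n:3][n:8]1`?

As drawn, from left to right, this step is a ring closure of an alpha-diazoimine to a 1,2,3-triazole.

Let us go through it patiently, starting with those bonds. N2-N8 is the one new bond, and the drawing marks no bond that breaks. On the left stands an open chain. N2 carries a methyl group and is joined by a double bond to C1, which bears one hydrogen. C1 is joined by a single bond to C4. C4 carries the trifluoroacetyl group, and it is also the carbon of the diazo unit. In that unit N3 is the central nitrogen, with a formal positive charge, and N8 is the terminal nitrogen, with a formal negative charge. N2 and N8 stand at the two ends of the chain of reacting atoms. On the right, the five atoms N2, C1, C4, N3 and N8 make up a five-membered ring, and the molecule carries no formal charges. Drawn with alternating bonds, this ring shows three further changes: C1-C4 rises to a double bond, and N2-C1 and C4-N3 each drop to a single bond.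

A solvent model enters by single points alone, on the geometries optimised in the gas phase; the barriers told here are electronic energies, all at B3LYP-D3(BJ)/def2-SVP; every barrier is taken from the reactant at its lowest located minimum.

In a conductor-like polarizable continuum model of acetonitrile this step's barrier is 4.9 kcal/mol; in the SMD (solvation model based on density) continuum model of acetonitrile it is 4.4 kcal/mol, a shift of -0.5 kcal/mol with the change of model.

With 92 steps of this class counted, the median of the shifts is -0.6 kcal/mol, and -0.7 kcal/mol to -0.4 kcal/mol is the span of eight in ten; this step is one of the counted; it lies within that span.

Where a further step of this class comes in, the estimate of the barrier in the SMD model of acetonitrile is the value in the conductor-like model of acetonitrile less 0.6 kcal/mol, the margin being 0.2 kcal/mol (so far does the span reach from its median); that margin is on the change of model alone.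

Taking this step as the case, 4.9 kcal/mol less 0.6 kcal/mol is 4.3 kcal/mol, beside 4.4 kcal/mol computed in the SMD model of acetonitrile, and that leaves 0.1 kcal/mol, inside the margin; with nothing taken off the gap would be 0.5 kcal/mol.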